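Let us start with what the forecaster could see, and what it could not. It had the structures, the bonds that change, the level, the medium and the question asked; it saw no number of the calculation. So put yourself in its place and read the drawing. Partner A is `C[N-:4][N+:9]#[C:1]C(C)(C)C`, which bears C1, N4 and N9, and partner B is `[CH:2]#[CH:8]`, which bears C2 and C8. The step drawn here, read from left to right, is a 1,3-dipolar cycloaddition of a nitrile imine to an alkyne. In partner A, C1 carries the tert-butyl group, N4 carries the methyl group, and N9 stands between them. N9 bears a formal positive charge and N4 a formal negative one, and C1-N9 is drawn as a triple bond. Partner B is two carbons joined by a triple bond, with a hydrogen on each. Two bonds must form, C1-C2 and N4-C8. The product is a five-membered ring with two adjacent nitrogens.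

What would you expect from that drawing alone? Take the two new bonds. The forecaster reasoned that unsubstituted partner B could steer nothing and that any imbalance should come from partner A. It reasoned that N4 should be the more nucleophilic end and C1 the more electrophilic end. It expected these two effects to nearly cancel with such a plain alkyne. The two forming bonds should then be of similar length, with C1-C2 marginally shorter because carbon-carbon bonding is stronger.

What about the look of the transition state? The forecaster judged that forming the ring should release a great deal of energy, and that the transition state should therefore come early with long forming bonds.

And the barrier? The forecaster judged this dipole to be among the more reactive ones. The forecaster concluded with one figure for the barrier, counted from the complex of the two partners.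

Now turn to the calculation. How does the path run? The path has a single stage. Its saddle point has a single imaginary frequency of 324i cm-1. Begin with the new carbon-carbon contact, where the optimised structure has C1-C2 at 2.38 Å at the transition state. The forecast of 2.28 Å for C1-C2 is 0.10 Å shorter than the calculated value and counts as a hit. Now the contact to nitrogen, which stands with N4-C8 at 2.42 Å. The forecast of 2.34 Å for N4-C8 is 0.08 Å shorter than the calculated value and counts as a hit. Where do these two contacts finish? The path ends with C1-C2 at 1.42 Å at the product end of the path and N4-C8 at 1.36 Å.

Lengths alone give you only part of the picture, so you need a second measure. Here by bond order is meant the Wiberg bond order in the IAO basis, by charge the IAO charge, at B3LYP-D3(BJ)/def2-SVP. The bond order of C1-C2 at the transition state, 0.21, and that of N4-C8, 0.19, are about the same. How far have the two bonds come? C1-C2 has made 16% of its change in bond order at the transition state, and N4-C8 has made 14% of its change in bond order. On average the two forming bonds stand at 15% of their change in bond order. What of the bonds that were already there? The saddle point has a C1-N9 bond order of 2.10 and a C2-C8 bond order of 2.73. You can also ask how evenly the two new contacts are being made. The structure carries a synchronicity of 0.92 at the transition state, and at the transition state, C1-C2 and N4-C8 are about equally far along. What does the imaginary mode do? C1-C2 makes up 58% of the stretching of the two forming bonds in the imaginary mode, and N4-C8 makes up 42% of the stretching of the two forming bonds in the imaginary mode. So where on the path does this saddle point stand? The blind forecast that the transition state would be early holds: this is an early transition state.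

Has any charge moved by then? Partner A has given up 0.07 e of charge at the transition state, and partner B has taken up 0.07 e of charge at the transition state. Which pair of frontier orbitals lies closer? The gap from the HOMO of partner A to the LUMO of partner B at B3LYP-D3(BJ)/def2-SVP, 6.6 eV, is smaller than the gap from the HOMO of partner B to the LUMO of partner A at B3LYP-D3(BJ)/def2-SVP, 7.6 eV.

That leaves the energies. Unless something else is named, an energy here is an electronic energy at ωB97M-V/def2-TZVP on geometries from B3LYP-D3(BJ)/def2-SVP in the gas phase, and a barrier is counted from the complex of the two partners. For the step as a whole, the calculation has a reaction energy in electronic energy between the minima at the two ends of the path at ωB97M-V/def2-TZVP//B3LYP-D3(BJ)/def2-SVP in the gas phase that comes to -109.6 kcal/mol. How high is the climb to the saddle point? The path carries a barrier in electronic energy above the complex of the two partners at ωB97M-V/def2-TZVP//B3LYP-D3(BJ)/def2-SVP in the gas phase that comes to 11.3 kcal/mol. The blind forecast of 12.0 kcal/mol for the barrier in electronic energy above the complex of the two partners at ωB97M-V/def2-TZVP//B3LYP-D3(BJ)/def2-SVP in the gas phase lies 0.7 kcal/mol over the calculated value and counts as a hit.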